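`COC(=O)[C:4]1=[C:5](C2OCCO2)[CH2:9][N:2]=[N:3][CH2:8]1`

A: Read the ring as drawn. C4 carries the methyl ester group, C5 carries a five-membered ring with two oxygens, and C4 and C5 share a carbon-carbon double bond. C8 hangs on C4 and C9 on C5, both as methylene groups. C8 is bonded to N3, C9 to N2, and N2 and N3 share a double bond.

B: Write out the change.

A: The step as drawn is `COC(=O)[C:4]1=[C:5](C2OCCO2)[CH2:9][N:2]=[N:3][CH2:8]1>>COC(=O)[C:4]([C:5](C1OCCO1)=[CH2:9])=[CH2:8].[N:2]#[N:3]`.

A: As drawn, from left to right, this step is a retro-Diels-Alder loss of dinitrogen from a 3,6-dihydropyridazine to a diene.

B: Which bonds are involved?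

A: C9-N2 breaks and C8-N3 breaks. C9-C5 rises to a double bond, and so does C4-C8. N3-N2 becomes the triple bond of dinitrogen, and C5-C4 drops to a single bond.

B: How high is the climb to the saddle point? And which number do we call the barrier, once the kind of energy, the level and the medium are open?

A: Energies are given in electronic energy at ωB97M-V/def2-TZVP//B3LYP-D3(BJ)/def2-SVP in the gas phase, unless something else is named, and a barrier is counted from the reactant at its lowest located minimum. The saddle point carries an 11.4 kcal/mol barrier in electronic energy above the reactant at its lowest located minimum at ωB97M-V/def2-TZVP//B3LYP-D3(BJ)/def2-SVP in the gas phase.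

B: That is the bare electronic energy. What comes once the vibrations enter?

A: Next in line is a 9.7 kcal/mol barrier in electronic energy with zero-point energy above the reactant at its lowest located minimum at ωB97M-V/def2-TZVP//B3LYP-D3(BJ)/def2-SVP in the gas phase. Then comes a 9.8 kcal/mol barrier in enthalpy above the reactant at its lowest located minimum at ωB97M-V/def2-TZVP//B3LYP-D3(BJ)/def2-SVP in the gas phase.

B: And the free energy?

A: For that, the calculation has a 9.9 kcal/mol barrier in free energy (harmonic, 1 atm) above the reactant at its lowest located minimum at ωB97M-V/def2-TZVP//B3LYP-D3(BJ)/def2-SVP in the gas phase.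

B: What happens when the low modes get their own treatment?

A: That version brings a 9.8 kcal/mol barrier in free energy (low modes after Grimme, 1 atm) above the reactant at its lowest located minimum at ωB97M-V/def2-TZVP//B3LYP-D3(BJ)/def2-SVP in the gas phase.

B: What is the standard state, for that matter?

A: It is the reference pressure or concentration to which the free energy of each species is referred. Referred to the other choice, the saddle point carries a 9.9 kcal/mol barrier in free energy (harmonic, 1 M) above the reactant at its lowest located minimum at ωB97M-V/def2-TZVP//B3LYP-D3(BJ)/def2-SVP in the gas phase. Its partner is a 9.8 kcal/mol barrier in free energy (low modes after Grimme, 1 M) above the reactant at its lowest located minimum at ωB97M-V/def2-TZVP//B3LYP-D3(BJ)/def2-SVP in the gas phase.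

B: Keep the geometries and vary the level. What then?

A: With the saddle point and the minima on both sides kept as optimised at B3LYP-D3(BJ)/def2-SVP, the barrier in electronic energy above the reactant at its lowest located minimum in the gas phase comes to 8.7 kcal/mol at B3LYP-D3(BJ)/def2-SVP, 7.3 kcal/mol at B3LYP-D3(BJ)/def2-TZVP, 10.8 kcal/mol at M06-2X/6-31G(d), 12.8 kcal/mol at PBE0-D3(BJ)/def2-SVP and 11.4 kcal/mol at ωB97M-V/def2-TZVP.

B: And each one against the level of the geometries?

A: In that comparison, going from B3LYP-D3(BJ)/def2-SVP to B3LYP-D3(BJ)/def2-TZVP//B3LYP-D3(BJ)/def2-SVP, in electronic energy in the gas phase, lowers the barrier, counted from the reactant at its lowest located minimum, by 1.5 kcal/mol. Next, going from B3LYP-D3(BJ)/def2-SVP to M06-2X/6-31G(d)//B3LYP-D3(BJ)/def2-SVP, in electronic energy in the gas phase, raises the barrier, counted from the reactant at its lowest located minimum, by 2.0 kcal/mol. Then, going from B3LYP-D3(BJ)/def2-SVP to PBE0-D3(BJ)/def2-SVP//B3LYP-D3(BJ)/def2-SVP, in electronic energy in the gas phase, raises the barrier, counted from the reactant at its lowest located minimum, by 4.1 kcal/mol.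

B: What about a continuum around the molecule?

A: The calculation has three such treatments. In the first, going from the gas phase to a conductor-like polarizable continuum model of acetonitrile at B3LYP-D3(BJ)/def2-SVP, in electronic energy, raises the barrier, counted from the reactant at its lowest located minimum, by 1.8 kcal/mol. In the second, going from the gas phase to the SMD (solvation model based on density) continuum model of acetonitrile at B3LYP-D3(BJ)/def2-SVP, in electronic energy, raises the barrier, counted from the reactant at its lowest located minimum, by 2.6 kcal/mol. In the third, going from the gas phase to the SMD (solvation model based on density) continuum model of toluene at B3LYP-D3(BJ)/def2-SVP, in electronic energy, raises the barrier, counted from the reactant at its lowest located minimum, by 1.5 kcal/mol.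

B: Where does the step lead?

A: The step has a reaction energy in electronic energy between the minima at the two ends of the path at B3LYP-D3(BJ)/def2-SVP in the gas phase that comes to -31.0 kcal/mol. It also has a reaction energy in electronic energy between the minima at the two ends of the path at ωB97M-V/def2-TZVP//B3LYP-D3(BJ)/def2-SVP in the gas phase that comes to -36.7 kcal/mol.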